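The question is which bonds change in the step drawn here and how large its barrier is. On the left stand two molecules, and the groups at their reacting atoms can be read straight off the drawing: `C[N-:7][N+:5]#[C:1]c1ccc(F)cc1` has a methyl group on N7 and a para-fluorophenyl ring on C1, and `N#C[C:4]#[CH:6]` has a cyano group on C4 and a hydrogen on C6. The whole reaction runs `C[N-:7][N+:5]#[C:1]c1ccc(F)cc1.N#C[C:4]#[CH:6]>>C[n:7]1[n:5][c:1](-c2ccc(F)cc2)[c:4](C#N)[cH:6]1`. The step drawn here, read from left to right, is a 1,3-dipolar cycloaddition of a nitrile imine to an alkyne.

In the nitrile imine the three reacting atoms are bonded in a chain: N7, N5, C1. N7 stands at one end of this chain with its methyl group and a formal negative charge. N5 in the middle has a formal positive charge and bears no substituent. C1 at the other end is joined to N5 by a triple bond and bears the aryl ring, whose fluorine stands para to the carbon attached to C1. In the alkyne, C4 and C6 are joined by a triple bond. C4 carries the cyano group, and C6 is the terminal carbon.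

Two bonds form. C1-C4 joins the aryl-bearing end of the chain to the cyano-bearing carbon of the alkyne. N7-C6 joins the methyl-bearing end to the terminal carbon. C1-N5 drops in order from the triple bond drawn on the left, and C4-C6 drops in order from its triple bond too. No bond breaks, and no atom leaves.

New in the product is a neutral five-membered pyrazole ring, in which N7 bears the methyl group, C1 the aryl ring, C4 the cyano group and C6 its hydrogen.

On geometries from B3LYP-D3(BJ)/def2-SVP throughout: electronic energies in the gas phase, with barriers from the complex of the two partners. Counted from the separated molecules this step's barrier at B3LYP-D3(BJ)/def2-SVP is negative, -2.7 kcal/mol: the two first bind to a complex 7.7 kcal/mol below them, and the saddle point still lies below where they started; so the barriers here count from that complex. The depth of the complex is no sharp number here: in a double-zeta basis close partners borrow each other's basis functions, and that lowers both the complex and the transition state by a few kcal/mol against the separated molecules. 5.0 kcal/mol at B3LYP-D3(BJ)/def2-SVP, 5.5 kcal/mol at B3LYP-D3(BJ)/def2-TZVP: this step's barrier moves by +0.5 kcal/mol between the two. The 153 steps of its class computed alike show +0.8 kcal/mol in the median for that change, eight of ten between 0.0 kcal/mol and +1.3 kcal/mol: this step lies inside that span. In eight of ten or more of these steps the class's median, added to the barrier at B3LYP-D3(BJ)/def2-SVP, gave the barrier at B3LYP-D3(BJ)/def2-TZVP to within 0.8 kcal/mol: on a next step of the class computed alike allow for that much. On this step itself 5.0 kcal/mol with the median added gives 5.8 kcal/mol, 0.3 kcal/mol from the 5.5 kcal/mol at B3LYP-D3(BJ)/def2-TZVP: within that allowance; with nothing added the two barriers lie 0.5 kcal/mol apart; this step is one of the 153 steps counted.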